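The methoxymethyl member: `C[C:3](=[CH2:7])[C:2](F)=[CH2:5].COC[CH:4]=[O:1]>>COC[C@@H:4]1[CH2:7][C:3](C)=[C:2](F)[CH2:5][O:1]1`

The methyl member: `C[C:3](=[CH2:7])[C:2](F)=[CH2:5].C[CH:4]=[O:1]>>C[C:3]1=[C:2](F)[CH2:5][O:1][C@H:4](C)[CH2:7]1`

The pair shown is made of two reactions of a single class: from left to right as drawn, a hetero-Diels-Alder reaction of a diene with a heterodienophile each time.

One group is changed between the two structures: the methoxymethyl member has a methoxymethyl group on C4, and the methyl member has a methyl group on that atom. On the left-hand side, each member has the same diene, the carbon chain C7, C3, C2, C5, with double bonds C7-C3 and C2-C5, a methyl group on C3 and fluorine on C2. Beside the diene stands an aldehyde with its carbon-oxygen double bond C4-O1. On the right-hand side, each member has one molecule, a ring of six atoms running O1, C4, C7, C3, C2, C5 and back to O1. In both members, the new bond C7-C4 forms and the new bond C5-O1 forms. C4-O1 drops to a single bond. C7-C3 drops to a single bond. C2-C5 drops to a single bond. C3-C2 rises to a double bond. The changed group sits on C4 on both sides: on the aldehyde carbon at the left, and on the ring carbon between O1 and C7 at the right. It therefore stands on an atom whose bonds change. The oxygen of the methoxymethyl group lies one carbon further off.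

Lower means more negative or less positive, and a lower member is named only where the two differ by more than 1.0 kcal/mol; reactants and products keep their gas-phase structures, and the solvent model is applied to these in a single-point calculation; the four reaction energies are electronic energies, computed at B3LYP-D3(BJ)/def2-SVP; both reaction energies are defined alike: the difference between the separate, relaxed molecules of the two sides, with the left-hand side subtracted.

For the reaction energy in the gas phase the calculation returns -29.2 kcal/mol for the methoxymethyl member and -26.4 kcal/mol for the methyl member, so that the methoxymethyl member lies 2.8 kcal/mol lower.

Taken in a conductor-like polarizable continuum model of acetonitrile, the reaction energy is -25.6 kcal/mol in the methoxymethyl member's case and -23.3 kcal/mol in the methyl member's, so that the methoxymethyl member lies 2.3 kcal/mol lower.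

The difference, the methyl member's reaction energy less the methoxymethyl member's, is itself a reaction energy: that of a formal exchange, the methyl member's reaction run forwards and the methoxymethyl member's run backwards.

On going from the gas phase to the conductor-like model of acetonitrile the reaction energy of the methoxymethyl member shifts by +3.6 kcal/mol, the one of the methyl member by +3.1 kcal/mol; the difference reads +2.8 kcal/mol in the gas phase and +2.3 kcal/mol in the conductor-like model of acetonitrile and so changes by 0.5 kcal/mol.

Within the class (479 counted pairs from 470 reactions), a reaction energy shifts by 2.1 kcal/mol in the median, a difference by 0.6 kcal/mol (sizes only); eight in ten differences change by 1.3 kcal/mol at most; a lower member can be named in the gas phase in 337 pairs: in the conductor-like model of acetonitrile the same member is lower in 318, the other in 1, and the call is too close in 18; this pair is part of that count.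

Looking ahead to the next pair of this class, no correction is applied: the difference in the gas phase is taken over in the conductor-like model of acetonitrile, and eight times out of ten that misses by 1.3 kcal/mol or less; the ranking is kept in 318 of 337 ranked pairs; the 0.6 kcal/mol of a difference compares with 2.1 kcal/mol for a reaction energy on its own: at least double; whether the continuum model is right in itself, these counts do not say.

Held against that rule, this pair's difference changes by 0.5 kcal/mol, within the rule's 1.3 kcal/mol; the ranking is the same both times: the methoxymethyl member lies lower in the gas phase and in the conductor-like model of acetonitrile.

How often such an estimate holds was counted on some computed cases of the class; for further cases it may hold less often.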